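`Br[C:3]#[N+:5][O-:8].N#CCOC(=O)[CH:6]=[CH2:1]`

Bonds to make: C3-C6 forms, and O8-C1 forms. That is the whole job as drawn. I write the step out to keep the labels straight: `Br[C:3]#[N+:5][O-:8].N#CCOC(=O)[CH:6]=[CH2:1]>>N#CCOC(=O)[C@@H:6]1[C:3](Br)=[N:5][O:8][CH2:1]1`.

Now the partners. One is `Br[C:3]#[N+:5][O-:8]`. It is a chain of bromine, C3, N5 and O8, with a formal plus on N5 and a formal minus on O8. The other is `N#CCOC(=O)[CH:6]=[CH2:1]`. It has a terminal alkene, and C6 bears the ester group, which ends in a cyanomethyl group. C1 is the methylene end.

I join them. C3 goes to C6. O8 goes to C1. The C3-N5 triple bond drops to a double bond. C6-C1 drops to a single bond. The formal charges on N5 and O8 are gone in the product `N#CCOC(=O)[C@@H:6]1[C:3](Br)=[N:5][O:8][CH2:1]1`. That molecule holds a ring of O8, N5, C3, C6 and C1, with bromine still on C3 and the ester still on C6.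

At the saddle point the reacting atoms form a ring of five atoms, and the ester carbonyl group is s-cis to the reacting C6-C1 double bond. The geometry comes from B3LYP-D3(BJ)/def2-SVP in the gas phase. The other levels are single points on the structures optimised there.

What is open? How high is the barrier? How does its value differ among these three levels for this one saddle point?

I fix the convention before any energy: barriers are counted from the separated molecules; unless something else is named they are given in electronic energy, in the gas phase, at B3LYP-D3(BJ)/def2-SVP.

I take the shifts before the values, starting with the level that keeps the basis set. In the calculation, going from B3LYP-D3(BJ)/def2-SVP to PBE0-D3(BJ)/def2-SVP//B3LYP-D3(BJ)/def2-SVP, in electronic energy in the gas phase, moves the barrier, counted from the separated molecules, by 0.5 kcal/mol, which counts as about the same.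

Then I turn to the remaining level, with another basis set. Here going from B3LYP-D3(BJ)/def2-SVP to M06-2X/def2-TZVP//B3LYP-D3(BJ)/def2-SVP, in electronic energy in the gas phase, raises the barrier, counted from the separated molecules, by 8.3 kcal/mol.

Now the barriers themselves, in the same order. At the geometry's own level I have a barrier of 2.7 kcal/mol in electronic energy above the separated molecules at B3LYP-D3(BJ)/def2-SVP in the gas phase.

Next comes a barrier of 3.2 kcal/mol in electronic energy above the separated molecules at PBE0-D3(BJ)/def2-SVP//B3LYP-D3(BJ)/def2-SVP in the gas phase.

The third computed value is a barrier of 11.0 kcal/mol in electronic energy above the separated molecules at M06-2X/def2-TZVP//B3LYP-D3(BJ)/def2-SVP in the gas phase.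

The reaction energies get their own place. The optimised minima give a reaction energy in electronic energy between the separate, relaxed molecules of the two sides at B3LYP-D3(BJ)/def2-SVP in the gas phase that comes to -46.3 kcal/mol.

The single points on them yield a reaction energy in electronic energy between the separate, relaxed molecules of the two sides at PBE0-D3(BJ)/def2-SVP//B3LYP-D3(BJ)/def2-SVP in the gas phase that comes to -52.9 kcal/mol.

I close with a reaction energy in electronic energy between the separate, relaxed molecules of the two sides at M06-2X/def2-TZVP//B3LYP-D3(BJ)/def2-SVP in the gas phase that comes to -49.4 kcal/mol.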